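Notes on this step, straight from the drawing: `c1coc([Se:3]c2ncco2)n1.CC(C)[C:8](=[O:9])[O:5][OH:1]>>c1coc([Se:3](c2ncco2)=[O:1])n1.CC(C)[C:8]([OH:9])=[O:5]`.

The step drawn here, read from left to right, is an oxidation of a selenide to the selenoxide by a peracid.

On the left stands the selenide: Se3 sits between two identical oxazole rings, and on each side it is bonded to the ring carbon that lies between the ring oxygen and the ring nitrogen. Se3 carries no oxygen here. Its partner is the peracid, with an isopropyl group on the carbonyl carbon C8. At C8, O9 is the doubly bonded oxygen and O5 the singly bonded one. O5 is joined to O1, and O1 carries H1, the one hydrogen on oxygen in this molecule.

On the right stand the selenoxide, with O1 doubly bonded to Se3, and the carboxylic acid, with the former H1 on O9 and O5 as its carbonyl oxygen. Se3 has gone from two bonded atoms to three, and neither product is drawn with a formal charge.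

Two bonds are new on the product side: Se3-O1 and H1-O9. Two are gone: O1-O5, the peroxide link, and O1-H1. At the carbonyl carbon, C8-O9 drops to a single bond and O5-C8 rises to a double bond, which means the two oxygens on C8 trade places as carbonyl and hydroxyl oxygen. O1 is the one atom that passes from one molecule to the other. H1 stays with the acid, on a different oxygen from the one it started on.

In this class two molecules become two others; each reaction energy is the difference between the separate, relaxed molecules of the two sides: what the product side has, less what the reactant side has; everything here is at B3LYP-D3(BJ)/def2-SVP in the gas phase, the geometries and harmonic frequencies too.

This step's reaction energy: -13.4 kcal/mol in electronic energy, -13.7 kcal/mol with zero-point energy; the correction is -0.3 kcal/mol.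

Zero-point energy is what vibrations hold even at absolute zero: the correction is the product side's zero-point energy less the reactant side's.

Leaving the class aside and counting all 2,488 computed steps in which two molecules become two others, none larger than 24 non-hydrogen atoms, +1.2 kcal/mol is the median correction, and from -0.2 kcal/mol to +1.8 kcal/mol lie four in five; so the rule by the count of molecules reads, for a step of no known class: its electronic reaction energy unchanged, with 1.8 kcal/mol as the margin. A step run backwards has the opposite correction, though, so that estimate holds only for steps like those counted.

Counting this class alone, 48 steps give a median correction of -0.3 kcal/mol, four in five between -0.5 kcal/mol and -0.1 kcal/mol; the step told here stands inside that range.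

Knowing the class sharpens the estimate: take 0.3 kcal/mol off the electronic reaction energy of a further step to reach the one with zero-point energy, margin 0.2 kcal/mol, that range's farthest reach from its median, which covers at least four in five of the counted steps; what the margin covers is the correction's spread, not the error of a reaction energy; a class whose margin is over half of its median (0.2 kcal/mol on 0.3 kcal/mol) settles the correction's sign in four cases of five and leaves its size between -0.5 kcal/mol and -0.1 kcal/mol: the sign carries over, the amount does not.

On this step the rule by the count of molecules adds nothing: -13.4 kcal/mol against -13.7 kcal/mol computed, 0.3 kcal/mol apart, inside the count's margin of 1.8 kcal/mol.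

With the class's median, -13.4 kcal/mol less 0.3 kcal/mol, the estimate for this step, -13.7 kcal/mol, meets the computed value to the tenth; of the two the class's rule lands nearer.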